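How high is the barrier in this step? Before you answer, turn to the drawing, where a cyclopentanone carrying a fluorouracil ring meets an iron hydride complex with a pincer ligand. `O=c1[nH]c(=O)n([C@@H]2CCC[C:1]2=[O:4])cc1F.[FeH2:8]<-1<-2(<-[P:9](c3ccccc3)(CC[NH:3]2CC[P:5]1(c1ccccc1)c1ccccc1)c1ccccc1)<-[C-]#[O+]>>[FeH+:8]<-1<-2(<-[C-]#[O+])<-[NH:3](CC[P:5]1(c1ccccc1)c1ccccc1)CC[P:9]2(c1ccccc1)c1ccccc1.O=c1[nH]c(=O)n([C@@H]2CCC[C@@H:1]2[O-:4])cc1F`

The step is the shift of a hydride from a pincer complex of iron to a carbonyl group, as far as the ion pair. You can read the partner quickly: C1 is the carbonyl carbon of the cyclopentanone, O4 is its oxygen, and the ring carbon next to C1 carries the fluorouracil through a ring nitrogen. The geometries and energies rest on OrbMol v2 (a neural network potential). What sits on the metal? The ligands on Fe8 at the start include carbon monoxide and an amine pincer with two diphenylphosphino arms. Fe8 carries H8a and H8b as well, and N3 carries H3. Two ethylene bridges link N3 to P5 and P9, and each bridge closes a five-membered ring with Fe8. Which atoms move? As drawn, C1-H8a forms, and Fe8-H8a breaks. In the drawn end, C1 carries the former H8a and a negatively charged O4, while Fe8 has a positive charge and keeps H8b, the pincer and the carbon monoxide.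

The drawing leaves some questions open. How do the partners sit before the step? At the start the two drawn molecules lie together as one complex. What spin does the complex have? The complex was taken as a singlet throughout.

Which distances describe the middle of the step? C1-H8a is 1.57 Å at the transition state, and Fe8-H8a is 1.66 Å at the saddle point. What about the group on the pincer nitrogen and the carbonyl oxygen? At the transition state N3-H3 stands at 1.04 Å, and at the saddle point O4···H3 measures 1.75 Å. At the saddle point O4-C1 measures 1.25 Å. How does the pincer hold the metal? Fe8-N3 is 2.07 Å in the transition structure, and Fe8-P9 reads 2.20 Å in the transition structure. At the transition state Fe8-P5 is 2.20 Å, and Fe8-H8b is 1.52 Å at the transition state.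

Where do the atoms finish? At the end H3 is still on N3 and holds O4, and the two ions lie together as a pair. And H8a? The drawing leaves it out, but at the end H8a is still held by Fe8 as well. No bond lengths are given for the start and the end, as too few were checked.

Now for the energies. OrbMol v2 approximates ωB97M-V/def2-TZVPD; a small network taught at this level on similar steps corrected its electronic energies. The electronic energies contain no zero-point energy, while a hydrogen moves in this step. Barriers are counted from the first minimum, in gas-phase electronic energy. The answer to your opening question is that this step has an 11.5 kcal/mol barrier. Just one starting arrangement and conformer of the partners was followed. And the far side of the saddle point? The end lies 9.8 kcal/mol above the start. Take one last look at both barriers: in one direction, forward or back, the barrier lies near the error of the method.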